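`CC[C:1]#[N+:8][N-:4]C.CCO[C:6](C)=[CH2:2]>>CCO[C@:6]1(C)[C:1](CC)=[N:8][N:4](C)[CH2:2]1`

`CC[C:1]#[N+:8][N-:4]C.CC(=O)[C:6](C)=[CH2:2]>>CC[C:1]1=[N:8][N:4](C)[CH2:2][C@@:6]1(C)C(C)=O`

Taken from left to right as drawn, each of the two reactions is a 1,3-dipolar cycloaddition of a nitrile imine to an alkene.

One group is all that separates the two structures: the ethoxy member has an ethoxy group on C6, and the acetyl member has an acetyl group on that same carbon. On the left-hand side of each reaction stand two molecules. One is the same nitrile imine in both, the chain C1, N8, N4 with an ethyl group on C1, a methyl group on N4, a formal positive charge on N8 and a formal negative charge on N4. The other is an alkene whose terminal methylene carbon, C2, is double-bonded to C6, which also bears a methyl group and the changed group. On the right-hand side stands one neutral molecule with a ring of five atoms: C1, N8, N4, C2 and C6. It has two bonds that the left-hand side lacks, C1-C6 and N4-C2. C1-N8 drops from a triple to a double bond, and C6-C2 drops to a single bond. The ethoxy group is attached to C6 through its oxygen, the acetyl group through its carbonyl carbon. On both sides the changed group sits on C6 itself, an atom whose bonds change.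

One definition serves both members: right-hand side less left-hand side, taken between the separate, relaxed molecules of the two sides; the four numbers rest on the structures optimised at B3LYP-D3(BJ)/def2-SVP; gas phase and electronic energy are common to the four reaction energies; two reaction energies within 1.0 kcal/mol of each other are too close to call; otherwise the more negative one is named as the lower.

The ethoxy member's reaction energy at M06-2X/def2-TZVP amounts to -59.9 kcal/mol, the acetyl member's to -64.4 kcal/mol: a difference of 4.5 kcal/mol, and the acetyl member lies lower.

For the reaction energy at ωB97M-V/def2-TZVP the calculation returns -64.1 kcal/mol for the ethoxy member and -68.5 kcal/mol for the acetyl member: a difference of 4.4 kcal/mol, and the acetyl member lies lower.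

The difference, the acetyl member's reaction energy less the ethoxy member's, is what a formal exchange would cost or give: the acetyl member's reaction forwards together with the ethoxy member's backwards.

As the level changes, the ethoxy member's reaction energy shifts by -4.2 kcal/mol, the acetyl member's by -4.1 kcal/mol; the difference was -4.5 kcal/mol and becomes -4.4 kcal/mol: a change of 0.1 kcal/mol.

From 213 reactions of this class 178 pairs were formed and counted: signs aside, the median is 3.4 kcal/mol for a reaction energy's shift and 0.2 kcal/mol for a difference's change, and 0.5 kcal/mol bounds the change in eight pairs out of ten; of 120 pairs with a lower member at M06-2X/def2-TZVP, that member is still the lower at ωB97M-V/def2-TZVP in 114, the other one in none, and the call is too close in 6; the pairs counted for the class include this pair.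

On a further pair from this class, the difference at M06-2X/def2-TZVP is kept as the estimate at ωB97M-V/def2-TZVP, with 0.5 kcal/mol either way covering eight cases out of ten; in 114 of the 120 ranked pairs the lower member stays the same; single reaction energies are shifted at least twice as much, 3.4 kcal/mol against 0.2 kcal/mol in the median; whether either level is right in itself, these counts do not say.

For this pair the rule is off by 0.1 kcal/mol, a miss within the 0.5 kcal/mol that covers eight pairs in ten; the acetyl member stays the lower member, at M06-2X/def2-TZVP and at ωB97M-V/def2-TZVP.

How often such an estimate holds was counted on some computed cases of the class; for further cases it may hold less often.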